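`Cc1ccc(/[N:8]=[CH:1]/[CH:5]=[C:6](/C)[CH3:7])cc1`

In the reactant, the imine nitrogen N8 bears a para-tolyl ring and is double bonded to C1, which carries one hydrogen and is joined to C5. C5 is double bonded to C6, and C6 carries two methyl groups. One of these is C7, and one of its hydrogens, H7, is the atom that moves. The reaction as drawn is `Cc1ccc(/[N:8]=[CH:1]/[CH:5]=[C:6](/C)[CH3:7])cc1>>Cc1ccc([NH:8]/[CH:1]=[CH:5]\[C:6](C)=[CH2:7])cc1`.

Comparing the two sides, H7 ends on N8, so H7-N8 forms and H7-C7 breaks. C7 becomes a methylene end. C7-C6 rises to a double bond, C6-C5 drops to a single bond, C5-C1 rises to a double bond, and C1-N8 drops to a single bond. The para-tolyl ring and the second methyl group on C6 appear unchanged on both sides.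

The step drawn here, read from left to right, is a [1,5] sigmatropic shift of hydrogen from a methyl group, cis to the imine carbon and facing the lone pair of nitrogen, to the nitrogen of a 1-azadiene, giving a dienamine.

The saddle point and the minima on both sides were optimised at B3LYP-D3(BJ)/def2-SVP in the gas phase, and every other level here is a single point on those optimised structures. How high is the barrier at the geometry's own level? What do the three other levels give for this saddle point? What reaction energy belongs to each level? In which direction, and by how much, does each barrier differ from the value at the geometry's own level?

What follows is electronic energy at B3LYP-D3(BJ)/def2-SVP in the gas phase, with each barrier counted from the minimum at the reactant end of the path, wherever nothing else is named. The shift of H7 from C7 to N8 meets a barrier that comes to 25.3 kcal/mol in electronic energy above the minimum at the reactant end of the path at B3LYP-D3(BJ)/def2-SVP in the gas phase. A second level, with another functional and another basis set, gives a barrier that comes to 28.3 kcal/mol in electronic energy above the minimum at the reactant end of the path at M06-2X/6-311+G(d,p)//B3LYP-D3(BJ)/def2-SVP in the gas phase. The third level has the basis set of the geometry's own level and a different functional, and it gives a barrier that comes to 26.5 kcal/mol in electronic energy above the minimum at the reactant end of the path at ωB97X-D/def2-SVP//B3LYP-D3(BJ)/def2-SVP in the gas phase. The fourth level keeps that functional and changes the basis set, and it gives a barrier that comes to 28.2 kcal/mol in electronic energy above the minimum at the reactant end of the path at ωB97X-D/def2-TZVP//B3LYP-D3(BJ)/def2-SVP in the gas phase.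

Now the reaction energies, from the imine to the dienamine, in the same order of levels. The geometry's own level has a reaction energy of 1.8 kcal/mol in electronic energy between the minima at the two ends of the path at B3LYP-D3(BJ)/def2-SVP in the gas phase. The second level has a reaction energy of 2.0 kcal/mol in electronic energy between the minima at the two ends of the path at M06-2X/6-311+G(d,p)//B3LYP-D3(BJ)/def2-SVP in the gas phase. The third has a reaction energy of 1.5 kcal/mol in electronic energy between the minima at the two ends of the path at ωB97X-D/def2-SVP//B3LYP-D3(BJ)/def2-SVP in the gas phase. The fourth has a reaction energy of 1.9 kcal/mol in electronic energy between the minima at the two ends of the path at ωB97X-D/def2-TZVP//B3LYP-D3(BJ)/def2-SVP in the gas phase.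

The remaining question concerns the barrier at each single-point level, taken in the same order. For the second level, set against B3LYP-D3(BJ)/def2-SVP, M06-2X/6-311+G(d,p)//B3LYP-D3(BJ)/def2-SVP raises the barrier, counted from the minimum at the reactant end of the path, by 3.0 kcal/mol; both barriers are in electronic energy in the gas phase. For the third, set against B3LYP-D3(BJ)/def2-SVP, ωB97X-D/def2-SVP//B3LYP-D3(BJ)/def2-SVP raises the barrier, counted from the minimum at the reactant end of the path, by 1.2 kcal/mol; both barriers are in electronic energy in the gas phase. For the fourth, set against B3LYP-D3(BJ)/def2-SVP, ωB97X-D/def2-TZVP//B3LYP-D3(BJ)/def2-SVP raises the barrier, counted from the minimum at the reactant end of the path, by 2.9 kcal/mol; both barriers are in electronic energy in the gas phase.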